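On seeing `n1(c2c(nc1)c(ncn2)N)[C@@H]1O[C@]2(C(NC)=O)[C@@H](O)[C@H]1[N:7](C2)CCC[CH2:3][Br:9]>>c12c(ncn2[C@H]2[C@@H]3[N+:7]4(C[C@](O2)([C@H]3O)C(NC)=O)CCC[CH2:3]4)c(ncn1)N.[Br-:9]`, the forecaster reasoned that a neutral amine and a neutral alkyl bromide would become a cation and an anion. Read left to right, the step is a cyclisation in which an amine drives out bromide from its own chain. In the reactant, N7 carries a chain of four carbons that ends at C3, and C3 bears Br9. The product has a five-membered ring on a positively charged nitrogen, and bromide is a separate anion.

The forecaster reasoned that nothing would support the developing ions in the gas phase, so the barrier should be raised. It expected bromide to be a good leaving group. It also expected the open methylene C3 to be easy to reach. The forecaster judged that the tether would hold N7 close to C3. It thought that a five-membered ring would tolerate a somewhat bent approach reasonably well. The forecaster assumed that quaternising a nitrogen in a bicyclic frame would add some cost. It reasoned that the field of the nascent ammonium should stabilise the departing bromide, and that this internal ion pairing should keep the barrier from being extreme.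

For the geometry, the forecaster pictured a late transition state with much of the charge separation present. It expected C3-Br9 to be stretched well beyond its normal length. It expected N7-C3 to be fairly short but clearly longer than a finished ammonium bond, with the groups around nitrogen keeping it from contracting further.

Both energies and geometries stem from OrbMol v2, a neural network potential. Numbers mean gas-phase free energy (low modes treated after Grimme, 298 K, 1 atm), measured from the path's first minimum. For this ring closure, the calculation finds a barrier of 30.0 kcal/mol. The blind guess of 25.0 kcal/mol for the barrier lay 5.0 kcal/mol too low. The step also carries a 3.4 kcal/mol reaction energy, between the minima at either end, with the products together as an ion pair. The barrier comes from one initial conformer.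

The geometry comes next. GFN2-xTB gave the bond orders, of Wiberg's kind. The two changing bonds show N7-C3 with a bond order of 0.37 at the transition state and C3-Br9 with a bond order of 0.50. On the bromine side, the optimised structures have C3-Br9 of length 1.95 Å at the path's start and a C3-Br9 distance of 2.57 Å at the transition state. The forecast of 2.55 Å for C3-Br9 turned out 0.02 Å too short. On the nitrogen side, they have N7-C3 measuring 1.51 Å at the product end and an N7-C3 distance of 1.97 Å in the transition structure. The guess of 2.08 Å for N7-C3 was 0.11 Å too long. The potential stands in for ωB97M-V in def2-TZVPD. The reaction energy is uphill only because nothing solvates the ions in the gas phase: in a polar solvent such a ring closure runs downhill, to the ammonium salt.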